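`[CH:3]#[N+:7][NH-:9].CC(=O)N[C:2](C)=[CH2:8]`

Five atoms make up the ring in which the bonds change at the saddle point: C2, C3, N7, N9 and C8. Three of them, C3, N7 and N9, come from the small three-atom partner `[CH:3]#[N+:7][NH-:9]`, drawn with a formal positive charge on N7 and a formal negative charge on N9. The other two, C2 and C8, are the carbon-carbon double bond of `CC(=O)N[C:2](C)=[CH2:8]`, in which C2 bears a methyl group and the acetamide nitrogen, while C8 is an unsubstituted methylene end. In the product `CC(=O)N[C@:2]1(C)[CH:3]=[N:7][NH:9][CH2:8]1` C3-C2 is a new bond and N9-C8 is a new bond, so the ring closes. As drawn, C3-N7 goes from a triple bond to a double bond, and C2-C8 drops to a single bond. C2 becomes a ring carbon carrying four different groups.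

The saddle point and the minima on both sides of it were optimised at B3LYP-D3(BJ)/def2-SVP in the gas phase; each further level enters as a single point on those structures. Two questions then stand open for this case. How high is the barrier at the level of the geometries? And by how much does the number differ when the same structures are evaluated at each of the two remaining levels?

A convention is needed before any energy is quoted: what follows is electronic energy at B3LYP-D3(BJ)/def2-SVP in the gas phase wherever nothing else is named, with each barrier counted from the separated molecules.

The shifts are taken up ahead of the absolute values, beginning with the level that carries the same basis set as the optimisation. For this level, set against B3LYP-D3(BJ)/def2-SVP, B3LYP/def2-SVP//B3LYP-D3(BJ)/def2-SVP raises the barrier, counted from the separated molecules, by 6.6 kcal/mol, both in electronic energy in the gas phase. The second single-point level differs from that of the geometries in name and in basis set alike. Here, set against B3LYP-D3(BJ)/def2-SVP, M06-2X/def2-TZVP//B3LYP-D3(BJ)/def2-SVP raises the barrier, counted from the separated molecules, by 3.6 kcal/mol, both in electronic energy in the gas phase.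

What is shown by these two differences concerns this one saddle point and these three levels only; they carry no statement about which value is to be trusted. With the absolute values placed side by side, the barrier in electronic energy above the separated molecules in the gas phase, always with the saddle point and the minima on both sides as optimised at B3LYP-D3(BJ)/def2-SVP, comes to 7.9 kcal/mol at B3LYP-D3(BJ)/def2-SVP, 14.5 kcal/mol at B3LYP/def2-SVP and 11.5 kcal/mol at M06-2X/def2-TZVP.

The reaction energies are a separate matter, referred to the separated reactants and the ring product. At the level of the geometries the computation yields a -58.2 kcal/mol reaction energy in electronic energy between the separate, relaxed molecules of the two sides at B3LYP-D3(BJ)/def2-SVP in the gas phase. The single point with the same basis set returns a -52.0 kcal/mol reaction energy in electronic energy between the separate, relaxed molecules of the two sides at B3LYP/def2-SVP//B3LYP-D3(BJ)/def2-SVP in the gas phase. For the remaining level the result is a -61.1 kcal/mol reaction energy in electronic energy between the separate, relaxed molecules of the two sides at M06-2X/def2-TZVP//B3LYP-D3(BJ)/def2-SVP in the gas phase.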